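The bonds at issue stand in the labelled reaction `C[C@H:9]1[CH:8]=[C:4](c2ncco2)[CH2:5][N:6]=[N:1]1>>C/[CH:9]=[CH:8]/[C:4](c1ncco1)=[CH2:5].[N:6]#[N:1]`: C9-N1 and C5-N6 are the two to be broken, and no bond is made between atoms that were apart. The reactant `C[C@H:9]1[CH:8]=[C:4](c2ncco2)[CH2:5][N:6]=[N:1]1` is a six-membered ring of four carbons and two nitrogens, running C9, C8, C4, C5, N6, N1 and back to C9, with one double bond between C8 and C4 and another between N6 and N1. On the right stand the diene `C=C(/C=C/C)c1ncco1` and dinitrogen `N#N`. The step drawn here, read from left to right, is a retro-Diels-Alder loss of dinitrogen from a 3,6-dihydropyridazine to a diene.

Read atom by atom, the ring opens at two places. C9-N1 breaks on one side of the nitrogen pair and C5-N6 breaks on the other, so N1 and N6 leave the ring as one molecule. N6-N1 rises to a triple bond. The four carbons stay joined as a chain, C9 to C8 to C4 to C5. Within that chain, C9-C8 rises to a double bond, C4-C5 rises to a double bond, and C8-C4 drops to a single bond. Each double bond of the diene thus has at one end a carbon that gave up its bond to nitrogen: C9 in one, C5 in the other.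

The reacting atoms carry different groups. C9 bears a methyl group and one hydrogen, and it is the one stereocentre of the reactant, drawn with a defined configuration. In the diene that stereocentre is gone: C9 keeps its methyl group and its hydrogen, and the C9-C8 double bond is drawn trans, with the methyl group across from C4. C8, next to C9, bears one hydrogen. C4 bears the one ring substituent, an oxazole joined through the ring carbon between its nitrogen and its oxygen. That oxazole stands next to C5. None of its bonds is among those that change. C5 is a methylene group in the reactant and the methylene end of the diene. N1 and N6 bear no substituent.

A bond's progress is the share made of its change in Wiberg bond order from end to end of the path; the energies, electronic, in the gas phase, at B3LYP-D3(BJ)/def2-SVP, count from the minimum at the reactant end of the path. The barrier comes to 8.3 kcal/mol, the reaction energy to -31.4 kcal/mol. The saddle point in numbers: C9-N1 1.90 Å (bond order 0.53) and C5-N6 1.74 Å (bond order 0.66). At the saddle point the two breaking bonds have come 37% of their way on the mean; its class, 274 steps computed alike, has a median of 38%, with eight of ten from 35% to 41%: this step lies inside that span. Up to a reaction energy of -31.5 kcal/mol, their median, these steps make up the more downhill half, with saddle points at a median of 38%; the other half at 39%: within a point of each other: in this class the two halves do not part; this step is of the less downhill half. Beside two other classes computed alike, from the most downhill on, each with its median reaction energy and the median of how far the bonds have come at its saddle points: this step's own class, 274 steps: -31.5 kcal/mol, 38%; 251 steps of the kind a [2+2] cycloaddition of two ketenes to a 4-alkylidene beta-lactone (the diketene type): -30.8 kcal/mol, 33%; 90 steps of the kind a retro-Diels-Alder loss of an alkyne from a 7-oxanorbornadiene to a furan: +11.2 kcal/mol, 60%. A next step of this step's class has 3 points to allow for around the class's median: eight of ten or more of its steps keep within that.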